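`Fc1ccccc1[C:1]#[N+:5][S-:9].c1cc([C:2]#[CH:6])co1>>Fc1ccccc1-[c:1]1[n:5][s:9][c:2](-c2ccoc2)[cH:6]1`

`Fc1ccccc1[C:1]#[N+:5][S-:9].COC[C:2]#[CH:6]>>COC[c:2]1[s:9][n:5][c:1](-c2ccccc2F)[cH:6]1`

The two reactions drawn here belong to one class: read from left to right, each is a 1,3-dipolar cycloaddition of a nitrile sulfide to an alkyne.

The single change between the two structures is the group on C2. The 3-furyl member carries there a five-membered ring of four carbon atoms and one oxygen atom, joined through a ring carbon that is not bonded to the oxygen; the methoxymethyl member carries a methylene carbon bearing a methoxy group. Everything else is common to both reactions. The nitrile sulfide has C1 triply bonded to N5, which bears the formal positive charge, and N5 is bonded to S9, which bears the formal negative charge. C1 also carries a benzene ring with a fluorine atom on the ring carbon next to the point of attachment. The partner in each reaction is a terminal alkyne, with C2 triply bonded to C6 and a hydrogen atom on C6. Two bonds form: C1-C6 joins the carbon end of the nitrile sulfide to the hydrogen-bearing alkyne carbon, and S9-C2 joins its sulfur end to the alkyne carbon that holds the varied group, which thus stands on an atom of a new bond. No bond is drawn as breaking; C1-N5 and C6-C2 remain as bonds of the new ring. Each product is an isothiazole, a five-membered ring of three carbon atoms, one nitrogen atom and one sulfur atom. Its ring runs through S9, N5, C1, C6 and C2, with the fluorinated benzene ring on C1, hydrogen on C6 and each member's own group on C2.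

Electronic energy and the gas phase apply to every barrier here; a barrier means, for both members, the height above the separated molecules; two barriers that lie 1.0 kcal/mol or less apart count as too close to call; one set of geometries, from B3LYP-D3(BJ)/def2-SVP, serves both levels. At B3LYP-D3(BJ)/def2-SVP one finds a barrier of 7.7 kcal/mol for the 3-furyl member and of 5.5 kcal/mol for the methoxymethyl member; between the two lies a gap of 2.2 kcal/mol, the methoxymethyl member being the lower. For the 3-furyl member the barrier at ωB97M-V/def2-TZVP is 11.8 kcal/mol, for the methoxymethyl member it is 9.1 kcal/mol: the two lie 2.7 kcal/mol apart, and the methoxymethyl member has the lower barrier. Set against B3LYP-D3(BJ)/def2-SVP, ωB97M-V/def2-TZVP moves the 3-furyl member's barrier by +4.1 kcal/mol and the methoxymethyl member's by +3.6 kcal/mol; the methoxymethyl member's barrier less the 3-furyl member's makes a gap of -2.2 kcal/mol before the change and of -2.7 kcal/mol after, a move of 0.5 kcal/mol. Among 312 counted pairs that 247 reactions of the class form, 3.8 kcal/mol is the median size of a barrier's move and 0.3 kcal/mol that of a gap's; eight of ten gaps move by 0.7 kcal/mol or less; the order that is called at B3LYP-D3(BJ)/def2-SVP, in 99 pairs, stands at ωB97M-V/def2-TZVP in 84, is turned round in none and is too close to call in 15; this pair is one of those counted. Where a further pair of the class comes in, the gap at B3LYP-D3(BJ)/def2-SVP carries over to ωB97M-V/def2-TZVP as it is, within 0.7 kcal/mol in eight cases of ten; the barriers themselves move at least twice as far: 3.8 kcal/mol in the median against 0.3 kcal/mol; these numbers are on the change of level alone, not on how true either level is. This pair's own move of the gap, 0.5 kcal/mol, lies within the 0.7 kcal/mol that covers eight cases of ten; the order of the two holds, with the methoxymethyl member the lower at B3LYP-D3(BJ)/def2-SVP as at ωB97M-V/def2-TZVP.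

How often such an estimate holds was counted on some computed cases of the class; for further cases it may hold less often.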